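Which bonds have to be made and broken in `FC(F)(F)O[C:9](/[CH:4]=[CH:7]/CCCC[CH:6]=[CH2:8])=[CH2:5]>>FC(F)(F)O[C:9]1=[CH:4][C@H:7]2CCCC[C@H:6]2[CH2:8][CH2:5]1`, and how high is the barrier of this step? The step drawn here, read from left to right, is an intramolecular Diels-Alder reaction.

Two bonds have to be made. C7-C6 forms between one end of the diene and the inner carbon of the terminal alkene, and C5-C8 forms between the other end of the diene and the outer carbon of that alkene. No bond has to be broken outright; the remaining changes are changes of order. C9-C5 drops to a single bond, C7-C4 drops to a single bond, and C6-C8 drops to a single bond. C4-C9 rises to a double bond.

The reactant is one open chain that holds both reacting units. The diene is the run of four carbons C5, C9, C4 and C7, with double bonds between C5 and C9 and between C4 and C7, and a single bond between C9 and C4. C5 is a methylene end and carries two hydrogens. C9 carries the trifluoromethoxy group, bound through its oxygen, and no hydrogen. C4 carries one hydrogen. C7 carries one hydrogen and the tether, and the double bond between C4 and C7 is drawn trans. The tether is four methylene groups in a row, and it ends at C6. C6 carries one hydrogen and is double-bonded to C8, a methylene end with two hydrogens.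

The product holds two new six-membered rings fused along C7-C6: one runs through C9, C4, C7, C6, C8 and C5, and the other closes through the four methylene groups of the tether. The trifluoromethoxy group stands on C9, now a carbon of the one remaining double bond, and C7 and C6 are drawn as stereocentres, each with one hydrogen.

B3LYP-D3(BJ)/def2-SVP for energies, geometries and harmonic frequencies alike, an ideal gas at 298.15 K and 1 atm; in this class one molecule passes through the saddle point, and barriers count from the reactant at its lowest located minimum. From electronic to Gibbs free energy a barrier adds three changes: zero-point energy, thermal enthalpy, and entropy times minus the temperature. This reaction's barrier: 18.3 kcal/mol in electronic energy, 23.7 kcal/mol in free energy; the correction is +5.4 kcal/mol. By itself the entropy term is +5.9 kcal/mol: on one molecule's way to the saddle point, translation and nearly all rotation stay as they were. Four in five of 338 counted reactions of the class show a correction from +2.8 kcal/mol to +5.1 kcal/mol, median +4.1 kcal/mol; here it lies over that range. A margin of 1.3 kcal/mol around the electronic barrier plus 4.1 kcal/mol took in at least four in five of these reactions: keep it for a further reaction. Here: 22.4 kcal/mol by the sum, 23.7 kcal/mol by the calculation: 1.3 kcal/mol apart, inside the margin; the margin is the longer of that range's two sides from the median, so a reaction beyond the end nearer the median can still lie inside it.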